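`COC(OC)[C@@H:9]([CH:4]=[CH2:8])[O:5][C:3](C(F)(F)F)=[NH:7]`

A: Take the ring of six atoms N7, C3, O5, C9, C4 and C8 in this step: `COC(OC)[C@@H:9]([CH:4]=[CH2:8])[O:5][C:3](C(F)(F)F)=[NH:7]>>COC(OC)/[CH:9]=[CH:4]\[CH2:8][NH:7][C:3](C(F)(F)F)=[O:5]`.

B: What kind of step is it?

A: As drawn, from left to right, this step is a [3,3]-sigmatropic rearrangement of an allylic imidate to an amide (the Overman type).

B: Which bonds change around that ring?

A: N7-C8 forms and O5-C9 breaks. C3-O5 rises to a double bond, C9-C4 rises to a double bond, N7-C3 drops to a single bond and C4-C8 drops to a single bond.

B: How high is the saddle point between the two ends, and does its barrier keep one value when the kind of energy, the level or the medium changes?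

A: Start from the convention. What follows is electronic energy at ωB97M-V/def2-TZVP on geometries from B3LYP-D3(BJ)/def2-SVP in the gas phase, with each barrier counted from the reactant at its lowest located minimum, wherever nothing else is named. The saddle point carries a barrier of 32.9 kcal/mol at ωB97M-V/def2-TZVP//B3LYP-D3(BJ)/def2-SVP in the gas phase, in electronic energy, above the reactant at its lowest located minimum.

B: What does zero-point energy do to that figure?

A: The step then shows a barrier of 32.1 kcal/mol at ωB97M-V/def2-TZVP//B3LYP-D3(BJ)/def2-SVP in the gas phase, in electronic energy with zero-point energy, above the reactant at its lowest located minimum.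

B: And enthalpy? What is an enthalpy of activation, in one line?

A: It is the heat taken up at constant pressure on the way from the reactant to the saddle point. For this step the calculation has a barrier of 31.8 kcal/mol at ωB97M-V/def2-TZVP//B3LYP-D3(BJ)/def2-SVP in the gas phase, in enthalpy, above the reactant at its lowest located minimum.

B: What of free energy, the low modes and the standard state?

A: The harmonic treatment comes first, with a barrier of 32.3 kcal/mol at ωB97M-V/def2-TZVP//B3LYP-D3(BJ)/def2-SVP in the gas phase, in free energy (harmonic, 1 atm), above the reactant at its lowest located minimum. The treatment of low modes then gives a barrier of 32.4 kcal/mol at ωB97M-V/def2-TZVP//B3LYP-D3(BJ)/def2-SVP in the gas phase, in free energy (low modes after Grimme, 1 atm), above the reactant at its lowest located minimum. Moving to the other standard state gives a barrier of 32.3 kcal/mol at ωB97M-V/def2-TZVP//B3LYP-D3(BJ)/def2-SVP in the gas phase, in free energy (harmonic, 1 M), above the reactant at its lowest located minimum and a barrier of 32.4 kcal/mol at ωB97M-V/def2-TZVP//B3LYP-D3(BJ)/def2-SVP in the gas phase, in free energy (low modes after Grimme, 1 M), above the reactant at its lowest located minimum.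

B: Same geometries, other levels?

A: On the geometries optimised at B3LYP-D3(BJ)/def2-SVP, the saddle point's and those of the minima on both sides, the barrier in electronic energy above the reactant at its lowest located minimum in the gas phase comes to 28.9 kcal/mol at B3LYP-D3(BJ)/def2-SVP, 27.1 kcal/mol at B3LYP-D3(BJ)/6-31G(d), 34.5 kcal/mol at M06-2X/6-311+G(d,p), 32.9 kcal/mol at ωB97X-D/def2-TZVP and 32.9 kcal/mol at ωB97M-V/def2-TZVP.

B: And set against the geometry's own level?

A: Taken in turn, going from B3LYP-D3(BJ)/def2-SVP to B3LYP-D3(BJ)/6-31G(d)//B3LYP-D3(BJ)/def2-SVP, in electronic energy in the gas phase, lowers the barrier, counted from the reactant at its lowest located minimum, by 1.8 kcal/mol. Next, going from B3LYP-D3(BJ)/def2-SVP to M06-2X/6-311+G(d,p)//B3LYP-D3(BJ)/def2-SVP, in electronic energy in the gas phase, raises the barrier, counted from the reactant at its lowest located minimum, by 5.6 kcal/mol. Then going from B3LYP-D3(BJ)/def2-SVP to ωB97X-D/def2-TZVP//B3LYP-D3(BJ)/def2-SVP, in electronic energy in the gas phase, raises the barrier, counted from the reactant at its lowest located minimum, by 4.0 kcal/mol.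

B: What happens with a continuum around the molecule?

A: The calculation covers four cases. To begin, at B3LYP-D3(BJ)/def2-SVP, in electronic energy, a conductor-like polarizable continuum model of acetonitrile in place of the gas phase moves the barrier, counted from the reactant at its lowest located minimum, by 0.2 kcal/mol: the two values count as about the same. Next, at B3LYP-D3(BJ)/def2-SVP, in electronic energy, the SMD (solvation model based on density) continuum model of acetonitrile in place of the gas phase moves the barrier, counted from the reactant at its lowest located minimum, by 0.0 kcal/mol: the two values count as about the same. Then at B3LYP-D3(BJ)/def2-SVP, in electronic energy, a conductor-like polarizable continuum model of toluene in place of the gas phase moves the barrier, counted from the reactant at its lowest located minimum, by 0.0 kcal/mol: the two values count as about the same. Finally, at B3LYP-D3(BJ)/def2-SVP, in electronic energy, the SMD (solvation model based on density) continuum model of toluene in place of the gas phase moves the barrier, counted from the reactant at its lowest located minimum, by 0.5 kcal/mol: the two values count as about the same.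

B: Where does the step lead?

A: The step delivers a reaction energy of -27.5 kcal/mol at B3LYP-D3(BJ)/def2-SVP in the gas phase, in electronic energy, between the minima at the two ends of the path. The calculation also gives a reaction energy of -24.6 kcal/mol at ωB97M-V/def2-TZVP//B3LYP-D3(BJ)/def2-SVP in the gas phase, in electronic energy, between the minima at the two ends of the path.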